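What barrier does the step `C[C:2]#[N+:9][CH2-:6].C[C:8]#[C:7]C1OCCO1>>C[C:2]1=[N:9][CH2:6][C:8](C)=[C:7]1C1OCCO1` have under two kinds of calculation, and what does that give for a next step of its class? In `[CH2-:6][N+:9]#[C:2]C`, C2 carries a methyl group, C6 is a methylene bearing the formal negative charge, and N9 between them bears the formal positive charge. In the alkyne `C[C:8]#[C:7]C1OCCO1`, C8 carries a methyl group and C7 carries a saturated five-membered ring of two oxygen and three carbon atoms, attached through the carbon that lies between the two oxygens. The step drawn here, read from left to right, is a 1,3-dipolar cycloaddition of a nitrile ylide to an alkyne. Two bonds form: C2-C7 joins the carbon of the triple bond at N9 to the alkyne carbon that bears the ring, and C6-C8 joins the methylene to the alkyne carbon that bears the methyl group. C7-C8 drops to a double bond, and the carbon-nitrogen triple bond becomes a double bond. The product `C[C:2]1=[N:9][CH2:6][C:8](C)=[C:7]1C1OCCO1` holds a new five-membered ring of four carbons and one nitrogen, with both formal charges gone and C6 now a ring methylene between N9 and C8. The geometries come from B3LYP-D3(BJ)/def2-SVP; the barriers, electronic energies in the gas phase, count from the complex of the two partners. At B3LYP-D3(BJ)/def2-SVP this step's barrier is 10.0 kcal/mol, at B3LYP-D3(BJ)/def2-TZVP 10.4 kcal/mol: a move by +0.4 kcal/mol. The median move among 61 steps of its class computed alike is +0.4 kcal/mol; eight of ten are found in the span from -0.1 kcal/mol to +0.6 kcal/mol: this step lies inside that span. The class's median move, +0.4 kcal/mol, is slight, and the allowance is what counts; for a next step of this class computed alike, add the class's median to its barrier at B3LYP-D3(BJ)/def2-SVP and allow 0.5 kcal/mol either way for the barrier at B3LYP-D3(BJ)/def2-TZVP: the sum lay that near in eight of ten or more of the steps counted. With no median added, this step's two barriers, 10.0 kcal/mol and 10.4 kcal/mol, are 0.4 kcal/mol apart; the sum comes to 10.4 kcal/mol with the median, 0.0 kcal/mol away: within the allowance. This step is itself among the 61 steps counted.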